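`Br[C:2]#[N+:3][O-:4].CC(C)N(C)[C:1]#[N:7]>>CC(C)N(C)[c:1]1[o:4][n:3][c:2](Br)[n:7]1`

`[CH:2]#[N+:3][O-:4].CC(C)N(C)[C:1]#[N:7]>>CC(C)N(C)[c:1]1[o:4][n:3][cH:2][n:7]1`

Taken from left to right as drawn, the one reaction is a 1,3-dipolar cycloaddition of a nitrile oxide to a cyano group and so is the other.

One thing separates the two drawings: the bromo member carries a bromine atom on C2 where the hydrogen member carries a hydrogen atom. The left-hand side of each reaction holds two separate molecules. One is the nitrile oxide, with C2 triply bonded to N3, N3 singly bonded to O4, a plus charge on N3 and a minus charge on O4. The other is the partner with the cyano group, C1 triply bonded to N7, and C1 attached to a nitrogen carrying a methyl and an isopropyl group. The right-hand side holds one molecule, with a five-membered ring running C1, O4, N3, C2, N7 and back to C1, and no formal charges. In both members, C2-N7 forms and O4-C1 forms. C2-N3 and N7-C1 are triple bonds on the left and double bonds on the right, and no pair of bonded atoms comes apart. The changed group sits directly on C2, an atom whose bonds change, on both sides: on the carbon end of the nitrile oxide at the left, and on the ring carbon between N3 and N7 at the right.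

Lower means more negative or less positive, and a lower member is named only where the two differ by more than 1.0 kcal/mol; the structures of reactants and products were optimised once, in the gas phase, and both media use them; right-hand side less left-hand side, taken between the separate, relaxed molecules of the two sides: that is either member's reaction energy; the reaction energies compared are electronic ones, from the single level B3LYP-D3(BJ)/def2-SVP.

For the reaction energy in the gas phase the calculation returns -69.3 kcal/mol for the bromo member and -63.4 kcal/mol for the hydrogen member: the bromo member is lower in reaction energy by 5.9 kcal/mol.

The bromo member's reaction energy in a conductor-like polarizable continuum model of toluene amounts to -67.4 kcal/mol, the hydrogen member's to -61.0 kcal/mol; the difference comes to 6.4 kcal/mol, and the lower value belongs to the bromo member.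

The hydrogen member's reaction energy less the bromo member's equals the energy of an exchange on paper, in which the hydrogen member's reaction runs forwards and the bromo member's backwards.

From the gas phase to the conductor-like model of toluene, +1.9 kcal/mol is the shift of the bromo member's reaction energy and +2.4 kcal/mol that of the hydrogen member's; with its sign, the difference is +5.9 kcal/mol before and +6.4 kcal/mol after the change, 0.5 kcal/mol apart.

For this class the count runs over 60 pairs, which draw on 45 reactions: one reaction energy shifts by 1.9 kcal/mol and a pair's difference by 0.4 kcal/mol (median sizes); in eight pairs out of ten the difference changes by 0.6 kcal/mol at most; a lower member can be named in the gas phase in 39 pairs: in the conductor-like model of toluene the same member is lower in 37, the other in none, and the call is too close in 2; that count includes this pair.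

Looking ahead to the next pair of this class, take the difference in the conductor-like model of toluene to be its value in the gas phase: within 0.6 kcal/mol of that value eight times out of ten; the ranking is kept in 37 of 39 ranked pairs; for a single reaction energy the median shift is 1.9 kcal/mol, two times the difference's 0.4 kcal/mol or more; the 0.6 kcal/mol reflects how the differences scatter, not how accurate the continuum model is.

The rule, applied to this pair, misses by 0.5 kcal/mol, within the 0.6 kcal/mol allowed; and the bromo member keeps the lower reaction energy from the gas phase to the conductor-like model of toluene.

How often such an estimate holds was counted on some computed cases of the class; for further cases it may hold less often.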